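`CC(C)C/[C:4](C)=[S+:2]/[O-:7].FC(F)(F)[C:1]#[CH:8]`

Notes to self on this step. C4 carries a methyl and an isobutyl group and is double-bonded to S2, which has the formal positive charge. O7 sits on S2 and has the formal negative charge. On the other partner, C1 carries the trifluoromethyl group and C8 carries only a hydrogen, with a triple bond between them. As drawn: `CC(C)C/[C:4](C)=[S+:2]/[O-:7].FC(F)(F)[C:1]#[CH:8]>>CC(C)C[C@:4]1(C)[S:2][O:7][C:1](C(F)(F)F)=[CH:8]1`. As drawn, from left to right, this step is a 1,3-dipolar cycloaddition of a sulfine (a thiocarbonyl oxide) to an alkyne. Two bonds must form, C4-C8 and O7-C1. C4-S2 drops to a single bond and C8-C1 drops to a double bond. The product ring as drawn has five atoms: C4, S2, O7, C1 and C8.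

The forecaster reasoned that the two alkyl groups on C4 push electron density into the dipole and, probably mistakenly, that they make C4 the nucleophilic end, which in a sulfine is usually the oxygen. It reasoned that the trifluoromethyl group draws density from C1 and leaves C8 the electrophilic end of the alkyne. The forecaster judged the electron-poor alkyne and the electron-rich sulfine well matched. A reasonably accessible barrier should result. Some cost would come in as C4 pyramidalizes. For the overall energy, the forecaster argued that trading a weak thiocarbonyl pi bond and one alkyne pi bond for two new sigma bonds should be clearly favourable. It expected the weak sulfur-oxygen single bond and the five-membered ring to temper that gain.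

First the convention: barriers are counted from the separated molecules; unless something else is named they are given in electronic energy, in the gas phase, at ωB97M-V/def2-TZVP//B3LYP-D3(BJ)/def2-SVP. The saddle point sits at a barrier of 21.8 kcal/mol in electronic energy above the separated molecules at ωB97M-V/def2-TZVP//B3LYP-D3(BJ)/def2-SVP in the gas phase. The blind forecast of 17.0 kcal/mol for the barrier in electronic energy above the separated molecules at ωB97M-V/def2-TZVP//B3LYP-D3(BJ)/def2-SVP in the gas phase came out 4.8 kcal/mol too low.

Now across methods, on the geometries optimised at B3LYP-D3(BJ)/def2-SVP, the saddle point's and those of the minima on both sides, the barrier in electronic energy above the separated molecules in the gas phase comes to 12.3 kcal/mol at B3LYP-D3(BJ)/def2-SVP, 14.4 kcal/mol at M06-2X/6-31G(d), 19.3 kcal/mol at PBE0-D3(BJ)/def2-TZVP, 17.0 kcal/mol at ωB97X-D/def2-SVP and 21.8 kcal/mol at ωB97M-V/def2-TZVP. Taking the shifts one at a time, going from B3LYP-D3(BJ)/def2-SVP to M06-2X/6-31G(d)//B3LYP-D3(BJ)/def2-SVP, in electronic energy in the gas phase, raises the barrier, counted from the separated molecules, by 2.1 kcal/mol. Next, going from B3LYP-D3(BJ)/def2-SVP to ωB97X-D/def2-SVP//B3LYP-D3(BJ)/def2-SVP, in electronic energy in the gas phase, raises the barrier, counted from the separated molecules, by 4.7 kcal/mol. The third one: going from B3LYP-D3(BJ)/def2-SVP to PBE0-D3(BJ)/def2-TZVP//B3LYP-D3(BJ)/def2-SVP, in electronic energy in the gas phase, raises the barrier, counted from the separated molecules, by 7.0 kcal/mol.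

Solvent comes last, with four models to go through. Going from the gas phase to a conductor-like polarizable continuum model of acetonitrile at B3LYP-D3(BJ)/def2-SVP, in electronic energy, raises the barrier, counted from the separated molecules, by 1.6 kcal/mol. Next to that, going from the gas phase to the SMD (solvation model based on density) continuum model of acetonitrile at B3LYP-D3(BJ)/def2-SVP, in electronic energy, moves the barrier, counted from the separated molecules, by 0.7 kcal/mol, which counts as about the same. For the third model, going from the gas phase to a conductor-like polarizable continuum model of toluene at B3LYP-D3(BJ)/def2-SVP, in electronic energy, moves the barrier, counted from the separated molecules, by 0.9 kcal/mol, which counts as about the same. And for the fourth, going from the gas phase to the SMD (solvation model based on density) continuum model of toluene at B3LYP-D3(BJ)/def2-SVP, in electronic energy, moves the barrier, counted from the separated molecules, by 0.8 kcal/mol, which counts as about the same.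

Now where the step leads. The path closes on a reaction energy of -48.4 kcal/mol in electronic energy between the minima at the two ends of the path at ωB97M-V/def2-TZVP//B3LYP-D3(BJ)/def2-SVP in the gas phase. The step also shows a reaction energy of -57.1 kcal/mol in electronic energy between the minima at the two ends of the path at B3LYP-D3(BJ)/def2-SVP in the gas phase. The calculation adds a reaction energy of -51.5 kcal/mol in electronic energy between the separate, relaxed molecules of the two sides at ωB97M-V/def2-TZVP//B3LYP-D3(BJ)/def2-SVP in the gas phase. The blind forecast of -32.0 kcal/mol for the reaction energy in electronic energy between the separate, relaxed molecules of the two sides at ωB97M-V/def2-TZVP//B3LYP-D3(BJ)/def2-SVP in the gas phase came out 19.5 kcal/mol too high.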